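The reactant side as drawn is one chain: an amidrazone carbon that bears an amino group and a double bond to a nitrogen carrying a further amino group, joined by a single bond to an alkene carbon that holds a methyl group and faces an aminomethylidene end. The whole step is `C[C:2](=C\N)/[C:9](=[N:5]/N)[NH2:3]>>C/[C:2](=C\N)[N:5](N)[C-:9]=[NH2+:3]`. As drawn, C2-N5 forms and C9-C2 breaks.

The IAO charges on the labelled atoms, at B3LYP-D3(BJ)/def2-SVP, in e, each at the reactant end of the path, at the transition state and at the product end: N3 -0.52, -0.49, -0.41; C9 0.23, -0.03, -0.16; C2 -0.09, 0.07, 0.00; N5 -0.30, -0.12, -0.05.

C9 is the amidrazone carbon, placed between the amino nitrogen and the imine nitrogen, and the product drawing gives it a formal negative charge; in the calculation, the largest shift toward negative charge among the labelled atoms on the way to the transition state is C9's: 0.26 e. N5 is the imine nitrogen, which carries the terminal amino group on both sides of the drawing; among the labelled atoms N5 has become more positive by 0.18 e on the way to the transition state, more than any other.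

Again reactant end, transition state, product end of the path: the Wiberg orders (IAO basis, at B3LYP-D3(BJ)/def2-SVP) of the bonds that change: C2-N5 0.02, 0.62, 1.00; C9-C2 1.07, 0.66, 0.01; C9-N3 1.14, 1.19, 1.45; C9-N5 1.66, 1.29, 1.36.

C2, the methyl-bearing alkene carbon, exchanges its carbon neighbour for a nitrogen neighbour, and at the saddle point it makes a three-membered ring with these two atoms. For this pair of bonds, of the bonds that form or break, C2-N5, which forms, has come furthest at the transition state, 61% of its change in bond order, and C9-C2, which breaks, least, 38%. Over the bonds that form or break (C2-N5 and C9-C2), and not over those that only change their order, the synchronicity at the transition state comes to 0.77; at 1 all of them would have gone through the same share of their change in bond order. Reactant end of the path, transition state, product end: in that order, the sum of the Wiberg orders of the changing bonds that end at one atom: C9 (C9-C2, C9-N3 and C9-N5): 3.87, 3.14, 2.82, the transition state's neither the lowest nor the highest of the three by as much as 0.10; N5 (C2-N5 and C9-N5): 1.68, 1.91, 2.36, the transition state's neither the lowest nor the highest of the three by as much as 0.10.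

For the passage of the alkenyl group from carbon to nitrogen the computed path shows a barrier in electronic energy above the minimum at the reactant end of the path at ωB97M-V/def2-TZVP//B3LYP-D3(BJ)/def2-SVP in the gas phase that comes to 75.9 kcal/mol.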